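`CC(C)/[CH:1]=[S+:7]/[O-:6].C[C:4](c1ncco1)=[CH2:3]>>CC(C)[C@H:1]1[S:7][O:6][CH2:3][C@:4]1(C)c1ncco1`

`CC(C)/[CH:1]=[S+:7]/[O-:6].C[C:4](C1CC1)=[CH2:3]>>CC(C)[C@@H:1]1[S:7][O:6][CH2:3][C@@:4]1(C)C1CC1`

As drawn, from left to right, either reaction is a 1,3-dipolar cycloaddition of a sulfine (a thiocarbonyl oxide) to an alkene.

Both the oxazol-2-yl member and the cyclopropyl member start from one and the same sulfine, in which C1 carries a hydrogen and an isopropyl group and is double-bonded to S7, while S7, with a formal positive charge, is bonded to O6, with a formal negative charge. The alkene in each member has a methylene end, C3, double-bonded to C4, and C4 also carries a methyl group. In both reactions C1-C4 forms and O6-C3 forms; C1-S7 drops to a single bond, and so does C4-C3. The one group that is changed sits directly on C4, an atom that gains a bond. In the oxazol-2-yl member it is a five-membered ring of three carbons, one nitrogen and one oxygen, attached through the carbon between nitrogen and oxygen; in the cyclopropyl member it is a three-membered ring of carbon. Each product has a ring of five atoms, running C1, S7, O6, C3, C4 and back to C1, with S7 and O6 neutral. C1 bears the hydrogen and the isopropyl group, C4 the methyl group and the changed group, and both are stereocentres as drawn.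

No lower barrier is named where the two lie within 1.0 kcal/mol; for either member a barrier is the height above the separated molecules; electronic energy and the gas phase apply to every barrier here; the energies at both levels rest on the geometries optimised at B3LYP-D3(BJ)/def2-SVP. Each member's transition state is the endo one; the exo paths are not compared here. Endo and exo go by the alkene's methyl group here, and not by the group that is varied. The oxazol-2-yl member comes to a barrier of 7.4 kcal/mol at B3LYP-D3(BJ)/def2-SVP, the cyclopropyl member to one of 11.8 kcal/mol: the oxazol-2-yl member has the lower barrier, by 4.4 kcal/mol. At B3LYP-D3(BJ)/def2-TZVP one finds a barrier of 17.7 kcal/mol for the oxazol-2-yl member and of 21.2 kcal/mol for the cyclopropyl member: the two lie 3.5 kcal/mol apart, and the oxazol-2-yl member has the lower barrier. From B3LYP-D3(BJ)/def2-SVP to B3LYP-D3(BJ)/def2-TZVP the oxazol-2-yl member's barrier moves by +10.3 kcal/mol and the cyclopropyl member's by +9.4 kcal/mol; taken as the cyclopropyl member's barrier less the oxazol-2-yl member's, the gap is +4.4 kcal/mol at B3LYP-D3(BJ)/def2-SVP and +3.5 kcal/mol at B3LYP-D3(BJ)/def2-TZVP, a move of 0.9 kcal/mol. Across 450 counted pairs of 356 reactions in this class, the same change of level moves a barrier by 9.0 kcal/mol in the median and a pair's gap by 0.9 kcal/mol, sizes without sign; eight of ten gaps move by 1.5 kcal/mol or less; 302 of the pairs have a gap that is called at B3LYP-D3(BJ)/def2-SVP: at B3LYP-D3(BJ)/def2-TZVP the order is kept in 248 of these, turned round in none and too close to call in 54; this pair is among those counted. Should a further pair of this class come up, the estimate of the gap at B3LYP-D3(BJ)/def2-TZVP is the gap at B3LYP-D3(BJ)/def2-SVP, to within 1.5 kcal/mol in eight cases of ten; the barriers themselves move at least twice as far: 9.0 kcal/mol in the median against 0.9 kcal/mol; these numbers leave aside how near either level comes to the truth. With 0.9 kcal/mol, the move of this pair's gap lies within the allowance of 1.5 kcal/mol; and the order stands: the lower barrier is the oxazol-2-yl member's at B3LYP-D3(BJ)/def2-SVP and at B3LYP-D3(BJ)/def2-TZVP.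

How often such an estimate holds was counted on some computed cases of the class; for further cases it may hold less often.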